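A synthetic chemist handed this problem has what the forecaster had: the structures and the list of bonds that change. The forecaster had no number from the calculation. The step on the page is `N#Cc1cccc([N:9]=[N+:3]=[N-:6])c1.C[C:7](C)=[CH:2][N+](=O)[O-]>>C[C:7]1(C)[N:9](c2cccc(C#N)c2)[N:3]=[N:6][C@@H:2]1[N+](=O)[O-]`. The step drawn here, read from left to right, is a 1,3-dipolar cycloaddition of an azide to an alkene. Partner A is `N#Cc1cccc([N:9]=[N+:3]=[N-:6])c1`, which bears N3, N6 and N9, and partner B is `C[C:7](C)=[CH:2][N+](=O)[O-]`, which bears C2 and C7.

Start with what the drawing shows. N9 carries the aromatic ring with its cyano group. C7 carries two methyl groups, and C2 carries the nitro group and one hydrogen. Two bonds form, N9-C7 and N6-C2. C7-C2 and N3-N9 each drop to a single bond. The product has a five-membered ring.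

The forecaster pictured an electron-rich azide meeting an electron-poor alkene. It reasoned, mistakenly, that N6 should carry the azide's largest nucleophilic coefficient, which in fact lies on the substituted nitrogen, N9. It also reasoned, again mistakenly, that C2 should be the alkene's most electrophilic carbon, made positive by conjugation with the nitro group; that conjugation in fact makes the far carbon, C7, the electrophilic one. On those premises, the pairing of N6 with C2 should be the sensible one. Those two ends were expected to be the most reactive, and N6-C2 should be the shorter and more advanced bond at the transition state. The forecaster thought the two methyl groups on C7 would get in the way of N9 and make C7 reluctant to pyramidalize. N9-C7 should then be the longer and less developed bond.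

The height of the barrier came from the substituents. The forecaster reasoned that the nitro group would keep the step accessible, and it expected the cyano group to raise the barrier a little. The forecaster judged the alkene moderately activated and the azide mildly deactivated, and it reasoned from those two to a figure for the barrier. The forecaster judged the forming distances to be roughly at the midpoint between separated partners and product. It concluded that the transition state would be central.

Now to the calculation, and first to the cost of the step. Energies are given in electronic energy at ωB97M-V/def2-TZVP//B3LYP-D3(BJ)/def2-SVP in the gas phase and a barrier is counted from the complex of the two partners, unless something else is named. The computed climb comes out as a barrier of 25.3 kcal/mol in electronic energy above the complex of the two partners at ωB97M-V/def2-TZVP//B3LYP-D3(BJ)/def2-SVP in the gas phase. The blind forecast of 18.0 kcal/mol for the barrier in electronic energy above the complex of the two partners at ωB97M-V/def2-TZVP//B3LYP-D3(BJ)/def2-SVP in the gas phase was 7.3 kcal/mol too low. For the step as a whole, the calculation has a reaction energy that comes to -19.8 kcal/mol in electronic energy between the minima at the two ends of the path at ωB97M-V/def2-TZVP//B3LYP-D3(BJ)/def2-SVP in the gas phase. The path has a single stage.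

Next comes the geometry at the top of the climb. At the substituted nitrogen, the optimised structure has N9-C7 measuring 2.12 Å at the transition state. The forecast of 2.40 Å for N9-C7 was 0.28 Å too long. At the other end of the azide, the same structure shows N6-C2 measuring 2.11 Å. The forecast of 2.05 Å for N6-C2 was 0.06 Å too short, which counts as a hit. The finished ring has N9-C7 measuring 1.49 Å at the product end of the path and N6-C2 measuring 1.46 Å.

Turning to the frontier orbitals, the gap from the HOMO of partner B to the LUMO of partner A at B3LYP-D3(BJ)/def2-SVP, 5.7 eV, is larger than the gap from the HOMO of partner A to the LUMO of partner B at B3LYP-D3(BJ)/def2-SVP, 4.7 eV.

That leaves the question of how far the bonds have come. The charges are IAO charges and the bond orders are of Wiberg's kind, in the IAO basis, at B3LYP-D3(BJ)/def2-SVP. The saddle point carries N9-C7 with a bond order of 0.34 at the transition state and N6-C2 with a bond order of 0.37. Inside the two partners, the same structure has C7-C2 with a bond order of 1.40 and N3-N6 with a bond order of 2.12. Along the path N6-C2 and N9-C7 change together. The two forming bonds have made 37% of their change in bond order on average at the transition state. As for the look of the saddle point, the blind forecast that the transition state would be central does not hold: the transition state is early.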